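Consider the fragmentation `[H]/[N:6]=[CH:9]\C[CH2:8][C:4](C)(C(C)O)[CH3:7]>>C1[CH:9]([NH2:6])[CH2:8]1.CC(O)[C:4](C)=[CH2:7]`. How high is the barrier above the reactant, and what are the four distances C9-C8, N6-H7, C4-C8 and C7-H7 at the transition state? The convention for the answer comes next. Bond orders (Wiberg, IAO basis) and IAO charges are ours, at B3LYP-D3(BJ)/def2-SVP on the geometries of the RGD1 data set. The saddle point and the energies are that set's own: electronic energies at B3LYP-D3/TZVP in the gas phase, each side as the set optimised it, each molecule on its own. The set assigned the saddle point to this reaction with a trained classifier, and it reports no path followed from it at a DFT level.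

The solution begins with the drawn structures. In the reactant `[H]/[N:6]=[CH:9]\C[CH2:8][C:4](C)([CH3:7])C(C)O` an imine nitrogen N6 is doubly bonded to C9, and a chain of two methylene groups ties C9 to the quaternary carbon C4, the methylene attached to C4 being C8. C4 also bears the methyl carbon C7 with its hydrogen H7. On the product side stand `[NH2:6][CH:9]1C[CH2:8]1` and `[CH2:7]=[C:4](C)C(C)O`. Between these pictures C9-C8 forms and N6-H7 forms, while C4-C8 breaks and C7-H7 breaks. C4-C7 rises to a double bond, and C9-N6 drops to a single bond. The reacting atoms form a ring of six atoms at the saddle point.

What does that ring look like? The optimised structure has C9-C8 at 2.03 Å and N6-H7 at 1.29 Å and C4-C8 at 2.47 Å and C7-H7 at 1.36 Å at the transition state. How far has each of the four bonds changed there? In bond-order terms, the four forming and breaking bonds have made 51% of their change in bond order on average, and this is a central transition state. How does the hydrogen stand between its two partners? On that point, C7-H7 and N6-H7 are about equally far along at the transition state.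

How high is the saddle point? The calculation finds a barrier above the reactant that comes to 84.5 kcal/mol. Where do the two products stand? The computed balance is a 35.3 kcal/mol reaction energy. The way back has a reverse barrier above the separate products that comes to 49.2 kcal/mol.

Answer: a barrier of 84.5 kcal/mol above the reactant at B3LYP-D3/TZVP; C9-C8 at 2.03 Å and N6-H7 at 1.29 Å and C4-C8 at 2.47 Å and C7-H7 at 1.36 Å at the transition state.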